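A fused ring on one side and a fluorine or sulfur substituent on the other flank the moving bond in each molecule of this set. The step, each time, is a turn around the bond linking two aromatic rings, by way of the flat form. The rings at that bond carry atom labels, and the groups beyond them differ from one drawing to the next. A neural network potential named OrbMol v2 supplied the coordinates and energies.

The first structure is `c1[n+](c(c2[c:4]([cH:7]1)[c:1]([cH:2]c(C1CCNCC1)n2)-[c:6]1[c:5](F)cc(c[cH:8]1)F)-c1c(Cl)cccc1Cl)[O-]` (case A), whose moving part C1-C6 joins a difluorophenyl ring to a core of two fused pyridine rings. One ring nitrogen of that core carries an oxide oxygen, with a dichlorophenyl ring on the carbon beside it, and the other pyridine ring holds a piperidine ring. Next to the axis of case A, C5 bears a fluorine, C8 bears a hydrogen, C4 belongs to a fused ring and C2 bears a hydrogen. In the flat form of case A C4 lines up with C8, and C2 with C5. The angle between the two ring planes of case A goes from about 60° before the turn to 8° in the transition state and to about 60° after the turn. At the transition state, where C4 of case A meets C8, H7···H8 is down to 1.62 Å.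

The second structure is `N(c1c([N+](=O)[O-])cccc1)C(=O)C[S:16][c:15]1[c:10]([cH:14]ncn1)-[c:9]1[cH:12]ccc2cccc[c:11]12` (case B), in which C10-C9 joins a pyrimidine ring to a naphthalene unit. S16 leads on through a methylene group to an amide, and the amide nitrogen holds a nitrophenyl ring. Around C10-C9 of case B, C14 bears a hydrogen, C15 bears a sulfur substituent, C12 bears a hydrogen and C11 belongs to a fused ring. At the saddle point C15 of case B faces C12 and C14 faces C11. The twist about C10-C9 of case B is about 80° before the turn, 6° in the transition structure and about 65° after the turn. On the edge where C15 of case B faces C12, the closest contact at the saddle point is S16···H12 at 2.25 Å.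

The third structure is `c1(F)c(c(cc(NC2=NC[C@@](CO2)(C)CO)c1)F)[O:24]c1c(cnc2[c:18]1[c:20]([cH:23][nH]2)-[c:17]1[cH:19]cc(c[c:22]1F)OC)C#N` (case C), where C20-C17 joins the pyrrole ring of a pyrrolopyridine core to a phenyl ring with a methoxy group opposite that bond. The pyridine ring holds a nitrile group and the ether oxygen O24, which leads to a difluorophenyl ring and on through an amino nitrogen to an oxazine ring with methyl and hydroxymethyl groups. Around C20-C17 of case C, C18 belongs to a fused ring, C23 bears a hydrogen, C22 bears a fluorine and C19 bears a hydrogen. Going through the plane brings C18 of case C past C19 and C23 past C22. The angle between the two ring planes of case C is about 50° before the turn, 2° in the transition state and about 45° after the turn. Where C18 of case C passes C19, O24···H19 closes to 1.97 Å at the saddle.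

How do the barriers of these molecules rank? Energies are gas-phase electronic energy, counted from the starting minimum. The calculation shows a 14.3 kcal/mol barrier for case A. The same scale carries a saddle point 20.6 kcal/mol above the start for case B and a saddle point 5.1 kcal/mol above the start for case C. Each barrier comes from one starting conformer only. The end minus the start of case A comes to 0.0 kcal/mol, and the two count as level. The potential stands in for ωB97M-V in def2-TZVPD. The end minus the start of case B comes to 0.5 kcal/mol, and the two count as level. A single transition state was located in each molecule, and more may exist. End minus start of case C comes to 0.3 kcal/mol, and the two count as level. These molecules differ in more than the groups beside the axis. Those differences include the piperidine ring, the amide chain and the oxazine ring. The barriers rise in the order case C, case A, case B.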